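The groups around the reacting atoms can be read off the reaction as drawn: `O=C1C=C[C@H](C)[C@]23[C@]1(CC[C@H]2[C@@H]1C(CO)(C[OH:2])CC[C@@]1(C3)C)C.Cn1c[n+:1](cc1)[C:4](=O)C.CC([C:8]([O-:5])=O)C>>C[C@]12CC[C@@H]3[C@@]2([C@@H](C)C=CC1=O)C[C@]1(C)[C@H]3[C@](C[O:2][C:4](C)=O)(CO)CC1.C(C)([C:8]([OH:5])=O)C.c1[n:1]ccn1C`. In the substrate, O2 belongs to one of two hydroxymethyl arms on a quaternary ring carbon, and the other arm carries a second hydroxyl group. H2 is the hydroxyl hydrogen on O2. In the acetyl methylimidazolium, C4 is the acetyl carbon. It bears a methyl group and a carbonyl oxygen and is bonded to N1 of the ring, and N1 carries the formal positive charge as drawn. In the isobutyrate, O5 is a carboxylate oxygen on C8, and it carries the formal negative charge.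

The change drawn is an acyl transfer from an acyl imidazolium ion to an alcohol, with a carboxylate taking the proton.

O2-C4 and H2-O5 form, and C4-N1 and O2-H2 break.

The forecaster was shown the drawings, the bonds that change, the method and the questions, and no number. The forecaster reasoned that the cationic ring would make C4 highly electrophilic and that methylimidazole would be an excellent leaving group. The forecaster pictured the reactants as a tight, well-stabilised ion pair in the gas phase. It reasoned that the carboxylate would lose some of that stabilisation on giving up its charge to take the proton. That loss should lift the barrier above what the activated carbonyl alone would suggest. The forecaster thought that charge neutralisation would help somewhat. The forecaster reasoned that a strongly downhill step with a good leaving group should not reach a fully tetrahedral transition state. C4-N1 should be stretched beyond its normal length. O2-C4 should be long compared with a finished ester bond.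

Which lengths does the calculation assign to these bonds? The two bonds that break have C4-N1 measuring 1.46 Å at the path's reactant end and O2-H2 at 1.01 Å at the path's reactant end. The two new bonds have O2-C4 measuring 1.35 Å at the product end of the path and H2-O5 at 0.98 Å at the product end. Between these pictures, the calculation finds lengths of 1.95 Å for O2-C4 and 1.34 Å for H2-O5 and 1.51 Å for C4-N1 and 1.10 Å for O2-H2 at the saddle. For the carbon-oxygen contact, the guess of 1.80 Å for O2-C4 came out 0.15 Å too short. The forecast of 1.75 Å for C4-N1 was 0.24 Å too long.

The bond orders are of Wiberg's kind, by GFN2-xTB. The two bonds at C4 show a bond order of 0.32 for O2-C4 in the transition state and a bond order of 0.84 for C4-N1. The two bonds at H2 show a bond order of 0.55 for O2-H2 and a bond order of 0.28 for H2-O5. The carboxylate shows a bond order of 1.39 for C8-O5.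

How high is the barrier? The scale is gas-phase electronic energy, from the reactant-side minimum; at the reactant end the molecules form a single complex. A neural network potential named OrbMol v2 supplied both geometries and energies. The potential approximates ωB97M-V with def2-TZVPD. Electronic energies were corrected by a small network trained on similar steps at the potential's target DFT level. The climb comes out as a 2.5 kcal/mol barrier. The blind guess of 11.0 kcal/mol for the barrier was 8.5 kcal/mol too high. For the step as a whole, the computation returns an energy of reaction of -25.0 kcal/mol between the two end minima, the products lying together as one complex. Only one starting arrangement and conformer of the partners was followed. The electronic energies hold no zero-point energy, and a hydrogen moves in this step. Not drawn is a hydrogen bond at all three points, from a hydroxyl hydrogen that stays on its atom to a carbonyl oxygen (one bond from C4). One barrier of the step, forward or back, is near the method's error. At the end of this path the imidazole has left the carbon; a shallow tetrahedral adduct on the way is not ruled out at the reference level.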